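What the forecaster could see was the pair of drawn structures, the bonds that change, and the question put to it. What it could not see was any number from the calculation. The open-chain reactant is `c1cncc([C:3](/[CH:7]=[CH:6]\[CH:8]=[CH2:5])=[CH2:2])c1`, and the ring product is `c1cncc([C:3]2=[CH:7][CH:6]=[CH:8][CH2:5][CH2:2]2)c1`.

What do the drawings alone say? The chain runs from the methylene end C2 through C3, C7, C6 and C8 to the other methylene end C5. A pyridyl ring stands on C3. In the product C5-C2 is a new bond, and the chain has become a six-membered ring. C8-C6 rises to a double bond, and so does C7-C3. C5-C8 drops to a single bond, C6-C7 drops to a single bond, and C3-C2 drops to a single bond.

How high did the forecaster think the climb would be? The forecaster reasoned that the cost would lie mainly in turning both methylene ends toward one another and in giving up the conjugation of the open chain. It thought that the pyridyl group on an inner carbon would stay largely a spectator. The barrier was therefore expected to sit close to that of an unsubstituted triene closing in the same way.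

Where on the path did it place the saddle point? The forecaster argued that the closure should release energy, since a sigma bond would take the place of a pi bond. From that it inferred that the transition state would come early, and that the forming bond would still be long there. Its guessed separation of the two ends was what it judged usual for a disrotatory closure of this kind.

Now to the calculation, beginning with the shape of the path: the path has a single stage. The saddle point carries a single imaginary frequency of 527i cm-1.

How far apart are the two methylene ends at that point? The optimised saddle point has C5-C2 measuring 2.27 Å at the transition state. On this distance, the forecast of 2.20 Å for C5-C2 was 0.07 Å too short, which counts as a hit. For scale, the finished ring shows C5-C2 measuring 1.53 Å at the product end of the path.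

What does the climb cost? A word on conventions comes in front of the energies: barriers are counted from the reactant at its lowest located minimum; unless something else is named they are given in electronic energy with zero-point energy, in the gas phase, at ωB97M-V/def2-TZVP//B3LYP-D3(BJ)/def2-SVP. The same geometries were evaluated with several functionals: on the geometries optimised at B3LYP-D3(BJ)/def2-SVP, the saddle point's and those of the minima on both sides, the barrier in electronic energy with zero-point energy above the reactant at its lowest located minimum in the gas phase comes to 23.8 kcal/mol at B3LYP-D3(BJ)/def2-SVP, 24.3 kcal/mol at B3LYP/6-31G(d), 23.8 kcal/mol at B3LYP-D3(BJ)/6-31G(d), 26.3 kcal/mol at M06-2X/6-311+G(d,p) and 26.9 kcal/mol at ωB97M-V/def2-TZVP. The blind forecast of 29.0 kcal/mol for the barrier in electronic energy with zero-point energy above the reactant at its lowest located minimum at ωB97M-V/def2-TZVP//B3LYP-D3(BJ)/def2-SVP in the gas phase was 2.1 kcal/mol too high. The closure itself comes with a reaction energy in electronic energy with zero-point energy between the separate, relaxed molecules of the two sides at ωB97M-V/def2-TZVP//B3LYP-D3(BJ)/def2-SVP in the gas phase that comes to -20.5 kcal/mol.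

Does a surrounding medium touch the barrier? With a continuum around the molecule, going from the gas phase to a conductor-like polarizable continuum model of toluene at B3LYP-D3(BJ)/def2-SVP, in electronic energy, moves the barrier, counted from the reactant at its lowest located minimum, by 0.1 kcal/mol, which counts as about the same. For the polar medium, going from the gas phase to the SMD (solvation model based on density) continuum model of acetonitrile at B3LYP-D3(BJ)/def2-SVP, in electronic energy, lowers the barrier, counted from the reactant at its lowest located minimum, by 1.2 kcal/mol.

How far have the bonds come at the saddle point? Here by bond order is meant the Wiberg bond order in the IAO basis, by charge the IAO charge, at B3LYP-D3(BJ)/def2-SVP. The new bond is found with a bond order of 0.42 for C5-C2 at the transition state, and C5-C2 stands at 41% of its change in bond order. Two bonds of the chain show a bond order of 1.40 for C8-C6 and a bond order of 1.34 for C7-C3. The other three show a bond order of 1.50 for C5-C8, a bond order of 1.46 for C6-C7 and a bond order of 1.43 for C3-C2.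

That leaves the position of the saddle point along the path: the blind forecast that the transition state would be early does not hold: the saddle point is central.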